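What sits on the reacting atoms of this step, and what becomes of them? The reaction as drawn is `C/[N:4]=[C:5](\C)[O:6][C:9](=O)c1ccc(C#N)cc1>>C[N:4]([C:5](C)=[O:6])[C:9](=O)c1ccc(C#N)cc1`.

As drawn, from left to right, this step is a Mumm rearrangement.

Which groups does the reactant, `C/[N:4]=[C:5](\C)[O:6][C:9](=O)c1ccc(C#N)cc1`, place at those atoms? N4 carries a methyl group and is joined by a double bond to C5. C5 carries a second methyl group and the oxygen O6, so N4 and O6 are the two ends of a three-atom chain with C5 between them. O6 has single bonds to C5 and C9. C9 is a carbonyl carbon: besides O6 it holds a doubly bonded oxygen and a benzene ring. That six-membered ring bears a cyano group para to C9. Neither N4 nor O6 carries a hydrogen, and no atom of the molecule has a formal charge as drawn.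

Which bonds change between these atoms? N4-C9 forms as a new bond, and O6-C9 breaks. C5-O6 rises to a double bond, and C5-N4 drops to a single bond. Reactant and product are isomers, with the same atoms on both sides of the arrow. The bonds of the benzene ring, the cyano group and the two methyl groups are drawn alike on both sides.

What is new in the product, `C[C:5](=[O:6])[N:4](C)[C:9](=O)c1ccc(C#N)cc1`? N4 now bears three carbon groups: its methyl group, an acetyl group built on C5, and the aroyl group built on C9. O6 is now the carbonyl oxygen of that acetyl group, and the product is an imide.

On geometries from B3LYP-D3(BJ)/def2-SVP throughout: electronic energies in the gas phase, with barriers from the reactant at its lowest located minimum. Between B3LYP-D3(BJ)/def2-SVP and B3LYP-D3(BJ)/def2-TZVP this step's barrier moves by -0.1 kcal/mol: from 20.5 kcal/mol to 20.4 kcal/mol. The class's own record, 96 steps computed alike: a median move of -0.1 kcal/mol, eight of ten from -0.6 kcal/mol to +0.5 kcal/mol: this step lies inside that span. A small median move, -0.1 kcal/mol: what counts on a next step of this class computed alike is the allowance, 0.6 kcal/mol around the barrier at B3LYP-D3(BJ)/def2-SVP with the median added: it held in eight of ten or more of these steps. For this step the sum is 20.4 kcal/mol and the barrier at B3LYP-D3(BJ)/def2-TZVP 20.4 kcal/mol: 0.0 kcal/mol apart, within the allowance; without the median added the miss is 0.1 kcal/mol; this step is one of the 96 steps counted.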